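The ketene `O=[C:9]=[CH:8]Cl` carries a chlorine atom and a hydrogen on its terminal carbon C8, and C8 is doubly bonded to C9, which bears the ketene oxygen. The aldehyde `CC(C)(C)[CH:4]=[O:5]` has a tert-butyl group and a hydrogen on its carbonyl carbon C4, and C4 is doubly bonded to O5. Two bonds form between these molecules: C8-C4 joins the ketene terminus to the aldehyde carbon, and C9-O5 joins the aldehyde oxygen to the ketene carbonyl carbon. In the same step C8-C9 drops to a single bond and C4-O5 drops to a single bond. The product is a lactone with a four-membered ring that holds one oxygen and three carbons. The chlorine atom stays on one ring carbon and the tert-butyl group on its neighbour. Each of these two ring carbons is a stereocentre, and this gives the fork. Both paths start from the same two molecules and change the same bonds, written for the first path as `O=[C:9]=[CH:8]Cl.CC(C)(C)[CH:4]=[O:5]>>CC(C)(C)[C@@H:4]1[C@H:8](Cl)[C:9](=O)[O:5]1`. They go by the names of their products: the cis lactone `CC(C)(C)[C@H]1OC(=O)[C@H]1Cl`, with chlorine and tert-butyl group on the same side of the ring, and the trans lactone `CC(C)(C)[C@@H]1OC(=O)[C@H]1Cl`, with the two groups on opposite sides.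

From these structures alone one would expect a contest between an attraction and a penalty. The forecaster reasoned that the cis approach would turn the chlorine over the forming ring, and that a contact with the aldehyde carbonyl would stabilise it. It expected the tert-butyl group on this approach to stay in an open region away from the ketene oxygen. The trans approach would lose that contact and would bring the tert-butyl group nearer the ketene framework. A meeting of chlorine and tert-butyl group in the cis approach should add a penalty. The forecaster judged that this penalty would stay small, because the ring would be far from closed and the two groups would not yet be eclipsed. The forecaster expected that the cis lactone path would have the lower barrier, and it guessed a size for the gap.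

The level is ωB97M-V/def2-TZVP//B3LYP-D3(BJ)/def2-SVP in the gas phase and the energies are given in electronic energy, unless something else is named; a barrier is counted from the separated molecules. The blind forecast that the cis lactone path would have the lower barrier does not hold: the barrier in electronic energy above the separated molecules at ωB97M-V/def2-TZVP//B3LYP-D3(BJ)/def2-SVP in the gas phase on the trans lactone path, 15.9 kcal/mol, is lower than that on the cis lactone path, 17.9 kcal/mol. As for the size of the gap, the blind forecast of 1.5 kcal/mol for the gap by which the cis lactone path would lie below the other, both barriers taken in electronic energy above the separated molecules at ωB97M-V/def2-TZVP//B3LYP-D3(BJ)/def2-SVP in the gas phase, came out 3.5 kcal/mol too large. In the calculation, the trans lactone path is favoured over the cis lactone path, of the paths computed, and the barrier in electronic energy above the separated molecules at ωB97M-V/def2-TZVP//B3LYP-D3(BJ)/def2-SVP in the gas phase of the trans lactone path lies 2.0 kcal/mol below that of the cis lactone path. A second set of barriers stands beside these: the barrier in electronic energy above the separated molecules at B3LYP-D3(BJ)/def2-SVP in the gas phase on the trans lactone path, 11.7 kcal/mol, is lower than that on the cis lactone path, 14.2 kcal/mol. The reaction energies of the two paths come next: the reaction energy in electronic energy between the separate, relaxed molecules of the two sides at ωB97M-V/def2-TZVP//B3LYP-D3(BJ)/def2-SVP in the gas phase on the cis lactone path, -36.2 kcal/mol, is higher than that on the trans lactone path, -38.7 kcal/mol.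

With the energies in place, the question moves to the structures of the two saddle points, and what they share comes first. By bond order is meant the Wiberg bond order in the IAO basis, by charge the IAO charge, at B3LYP-D3(BJ)/def2-SVP. The transition state is early in both paths. The two paths are about the same in the share of its change in bond order that C8-C4 has made, the charge on C8 and the charge on C9, all at the transition state. What sets the two saddle points apart? Then comes C9-O5, which joins the aldehyde oxygen to the ketene carbonyl carbon: the share of its change in bond order that C9-O5 has made at the transition state of the trans lactone path, 47%, is larger than that at the transition state of the cis lactone path, 36%. The two atoms of the aldehyde carbonyl remain to be compared. At its carbon, the charge on C4 at the transition state of the cis lactone path, 0.26 e, is more positive than that at the transition state of the trans lactone path, 0.23 e. At its oxygen, the charge on O5 at the transition state of the cis lactone path, -0.41 e, is more negative than that at the transition state of the trans lactone path, -0.34 e. Does the charge on O5 at the transition state go along with the barrier here?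

In this pair the lower barrier in electronic energy above the separated molecules at ωB97M-V/def2-TZVP//B3LYP-D3(BJ)/def2-SVP in the gas phase goes with the less negative charge on O5 at the transition state.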